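On the reactant side stand two neutral molecules, and the whole change is written `O=[C:6]1CC[CH:7]1[OH:2].N[N:3]=[CH2:8]>>N[N:3]([C:6](=O)CC[CH:7]=[O:2])[CH3:8]`. One is a four-membered carbon ring bearing a ketone carbonyl and, on the neighbouring ring carbon, a hydroxyl group. The other is a hydrazone of three heavy atoms: a terminal methylene group doubly bonded to a nitrogen that carries an amino group. As for the names, partner A is `O=[C:6]1CC[CH:7]1[OH:2]`, which bears O2, C6, C7 and H2, and partner B is `[CH2:8]=[N:3]N`, which bears N3 and C8. In the drawing, N3-C6 and C8-H2 form, while C6-C7 and O2-H2 break; the ring opens to a chain with an aldehyde end and an amide-type nitrogen carrying a methyl group. The reacting atoms form a ring of six at the transition state. In the calculation, the reactant end of the path is one complex in which the two partners lie side by side.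

Reactant end of the path, transition state, product end: in that order, the Wiberg orders (IAO basis, at B3LYP-D3(BJ)/def2-SVP) of the bonds that change: C8-H2 0.00, 0.09, 0.95; N3-C6 0.00, 0.91, 1.21; O2-H2 0.75, 0.77, 0.00; C6-C7 0.93, 0.37, 0.00; C7-O2 1.04, 1.13, 1.92; C8-N3 1.86, 1.42, 0.98.

N3-C6 joins the imine nitrogen of the hydrazone to the ketone carbon of the ring, and O2-H2 is the bond within the hydroxyl group on the adjacent ring carbon. For these two bonds the computed orders show that at the transition state N3-C6, which forms, has gone through 75% of its change in bond order, the most among the bonds that form or break, and O2-H2, which breaks, through -2%, the least.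

In the same order, the named atoms' IAO charges, at B3LYP-D3(BJ)/def2-SVP, in e: H2 0.32, 0.31, 0.13; O2 -0.54, -0.45, -0.37; C7 0.05, 0.02, 0.27; C6 0.36, 0.34, 0.39; N3 -0.12, 0.06, -0.09; C8 -0.18, -0.29, -0.28.

N3 is the central nitrogen of the hydrazone, placed between the amino group and the methylene carbon, and in the product it is the nitrogen attached to the carbonyl group. According to the calculation, N3 is more positive at the transition state than at either end of the path: by 0.18 e than at the reactant end, by 0.15 e than at the product end. C8 is the methylene carbon at the end of the hydrazone, the atom that is drawn as a methyl carbon once H2 has arrived on it. For this methylene carbon the computed result is that among the named atoms C8 has become more negative by 0.11 e on the way to the transition state, more than any other. For the hydrazone fragment as a whole, amino group included, partner B has given up 0.20 e of charge at the transition state. The position of these two atoms relative to the two bonds singled out above is a matter of connectivity: N3 is an end of N3-C6, the bond that has come furthest; C8 is an end of neither N3-C6 nor O2-H2. For the passage of the hydroxy ketone and the hydrazone through the six-atom ring, the calculation yields a 39.3 kcal/mol barrier in electronic energy above the separated molecules at ωB97M-V/def2-TZVP//B3LYP-D3(BJ)/def2-SVP in the gas phase.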